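As drawn, `C[CH:4](C)[CH2:9][Br:10]` carries its bromine, Br10, on a primary methylene carbon, C9. The neighbouring carbon C4 bears two methyl groups and a single hydrogen, H4. The partner `[N-:6]=[N+:8]=[N-:3]` is a chain of three nitrogen atoms with a formal negative charge on each terminal atom, N6 and N3. In the step considered, N6-H4 forms, H4-C4 breaks and C9-Br10 breaks. What remains is `C=C(C)C`, beside `[N-]=[N+]=N` and `[Br-]`. The transition state has the anti shape.

The forecaster reasoned that the anion is a weak base because its charge is spread over three nitrogen atoms. It reasoned that taking a proton from an unactivated carbon with such a base should be costly, and that a polar medium would stabilise the anion further and add to the cost. The forecaster thought that the leaving group is a good one and that the medium would ease its departure. The barrier was therefore expected to be fairly high. For the overall energy, the forecaster argued that the well-stabilised halide anion and the methyl-substituted alkene would roughly compensate the cost of protonating the delocalised anion, so that the step should be mildly downhill.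

A convention is needed at this point: unless something else is named, an energy here is an electronic energy at ωB97M-V/def2-TZVP on geometries from B3LYP-D3(BJ)/ma-def2-SVP (with p functions on hydrogen) in a conductor-like polarizable continuum model of acetonitrile, and a barrier is counted from the separated molecules; the geometries were optimised in that medium too. For this saddle point the calculation gives a 23.3 kcal/mol barrier in electronic energy above the separated molecules at ωB97M-V/def2-TZVP//B3LYP-D3(BJ)/ma-def2-SVP (with p functions on hydrogen) in a conductor-like polarizable continuum model of acetonitrile. On the height of the barrier, the blind forecast of 27.0 kcal/mol for the barrier in electronic energy above the separated molecules at ωB97M-V/def2-TZVP//B3LYP-D3(BJ)/ma-def2-SVP (with p functions on hydrogen) in a conductor-like polarizable continuum model of acetonitrile came out 3.7 kcal/mol too high. The balance of the two sides is a reaction energy in electronic energy between the separate, relaxed molecules of the two sides at ωB97M-V/def2-TZVP//B3LYP-D3(BJ)/ma-def2-SVP (with p functions on hydrogen) in a conductor-like polarizable continuum model of acetonitrile that comes to -7.6 kcal/mol. The blind forecast of -4.0 kcal/mol for the reaction energy in electronic energy between the separate, relaxed molecules of the two sides at ωB97M-V/def2-TZVP//B3LYP-D3(BJ)/ma-def2-SVP (with p functions on hydrogen) in a conductor-like polarizable continuum model of acetonitrile came out 3.6 kcal/mol too high.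

The same saddle point can be quoted from another starting point. With the two partners already associated, the optimised structures yield a 26.2 kcal/mol barrier in electronic energy above the complex of the two partners at ωB97M-V/def2-TZVP//B3LYP-D3(BJ)/ma-def2-SVP (with p functions on hydrogen) in a conductor-like polarizable continuum model of acetonitrile. At the level of the geometries themselves, counted from the complex of the two partners the barrier in electronic energy at B3LYP-D3(BJ)/ma-def2-SVP (with p functions on hydrogen) in a conductor-like polarizable continuum model of acetonitrile is 2.1 kcal/mol higher than counted from the separated molecules. One caution: in a basis of this size each partner borrows the other's basis functions once the two are close, which lowers the complex and the transition state by a few kcal/mol against the separated molecules (basis-set superposition).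

Next comes the choice of level: on the geometries optimised at B3LYP-D3(BJ)/ma-def2-SVP (with p functions on hydrogen), the saddle point's and those of the minima on both sides, the barrier in electronic energy above the separated molecules in a conductor-like polarizable continuum model of acetonitrile comes to 16.2 kcal/mol at B3LYP-D3(BJ)/ma-def2-SVP (with p functions on hydrogen), 22.8 kcal/mol at M06-2X/def2-TZVP, 22.7 kcal/mol at ωB97X-D/def2-TZVP and 23.3 kcal/mol at ωB97M-V/def2-TZVP.

The medium is the remaining variable covered. For the solvent of the geometries, going from the gas phase to a conductor-like polarizable continuum model of acetonitrile at B3LYP-D3(BJ)/ma-def2-SVP (with p functions on hydrogen), both on the geometries optimised in a conductor-like polarizable continuum model of acetonitrile, in electronic energy, raises the barrier, counted from the separated molecules, by 16.5 kcal/mol. With the second continuum, going from the gas phase to a conductor-like polarizable continuum model of dichloromethane at B3LYP-D3(BJ)/ma-def2-SVP (with p functions on hydrogen), both on the geometries optimised in a conductor-like polarizable continuum model of acetonitrile, in electronic energy, raises the barrier, counted from the separated molecules, by 15.2 kcal/mol. With the third, going from the gas phase to a conductor-like polarizable continuum model of water at B3LYP-D3(BJ)/ma-def2-SVP (with p functions on hydrogen), both on the geometries optimised in a conductor-like polarizable continuum model of acetonitrile, in electronic energy, raises the barrier, counted from the separated molecules, by 16.8 kcal/mol.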